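`C[C:8]1(C)[C:2](C(F)(F)F)=[CH:7][CH2:3][S:5]1(=O)=O`

Two bonds have to break here, C8-S5 and C3-S5, and both of them hang on the sulfur S5. No atom comes in from outside. As a synthetic chemist I want the drawing in front of me: `C[C:8]1(C)[C:2](C(F)(F)F)=[CH:7][CH2:3][S:5]1(=O)=O>>C[C:8](C)=[C:2](C(F)(F)F)[CH:7]=[CH2:3].O=[S:5]=O`. As drawn, from left to right, this step is a cheletropic loss of sulfur dioxide from a 3-sulfolene to a diene.

The starting material is a five-membered ring with one sulfur and four carbons. Going round it, S5 is bonded to C8, C8 to C2, C2 to C7, C7 to C3, and C3 back to S5. C8 bears two methyl groups, C2 bears the trifluoromethyl group, C7 keeps one hydrogen and C3 two, and S5 holds its two oxygens. The ring double bond lies between C2 and C7. On the carbon side, C8-C2 rises to a double bond, C7-C3 rises to a double bond, and C2-C7 drops to a single bond. One molecule goes in and two come out: the diene `C=CC(=C(C)C)C(F)(F)F` and sulfur dioxide `O=[S:5]=O`. The two carbons on S5 are different: one carries two methyl groups, the other two hydrogens.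

The level is B3LYP-D3(BJ)/def2-SVP in the gas phase, the energies are given in electronic energy and a barrier is counted from the minimum at the reactant end of the path, unless something else is named. By bond order is meant the Wiberg bond order in the IAO basis, by charge the IAO charge.

Start with the two bonds to S5: once 2% of the stretch of the path in which the bonds change lies behind, the electronic energy at B3LYP-D3(BJ)/def2-SVP in the gas phase has come to 7.8 kcal/mol above the minimum at the reactant end of the path; C8-S5 measures 1.94 Å (bond order 0.65), C3-S5 measures 1.87 Å (0.71).

Does one of C8-S5 and C3-S5 go sooner, or do they go in the same stretch of the path? Along the path C8-S5 and C3-S5 change together. And where does each of them reach its midway mark? C8-S5 is half changed at 43% of the stretch of the path in which the bonds change, and C3-S5 is half changed at 44% of that stretch.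

Where does the transition state lie? The transition state comes at 50% of that stretch. How far have the bond changes come at that point? Judged by how far the bond changes have come at the transition state, 60% on average (under 40% early, over 60% late), the transition state is central; the per cent of the stretch says where it lies on the way, which is another measure. And how do C8-S5 and C3-S5 stand against each other there? At the transition state, C8-S5 and C3-S5 are about equally far along.

How high is the pass? The calculation gives a 23.7 kcal/mol barrier at B3LYP-D3(BJ)/def2-SVP in the gas phase, in electronic energy, above the minimum at the reactant end of the path. Right beside it stands a 37.5 kcal/mol barrier at ωB97M-V/def2-TZVP//B3LYP-D3(BJ)/def2-SVP in the gas phase, in electronic energy, above the minimum at the reactant end of the path.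

Stay with C8-S5 and C3-S5 on the product side of the pass: once 99% of the stretch of the path in which the bonds change lies behind, the electronic energy at B3LYP-D3(BJ)/def2-SVP in the gas phase has come to 14.8 kcal/mol above the minimum at the reactant end of the path; C8-S5 measures 2.82 Å (bond order 0.06), C3-S5 measures 2.94 Å (0.05).

The point at 99% of that stretch is not the path's end: its energy stands 11.8 kcal/mol above the minimum at the product end of the path. The step has a reaction energy of 3.0 kcal/mol at B3LYP-D3(BJ)/def2-SVP in the gas phase, in electronic energy, between the minima at the two ends of the path. On the same geometries the more reliable ωB97M-V/def2-TZVP gives this step a reaction energy of +14.4 kcal/mol.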